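Student: For `COC(=O)[N-:3][N+:9](C)=[CH2:1].NC(=O)[CH:4]=[CH2:7]>>COC(=O)[N:3]1[N:9](C)[CH2:1][C@@H:4](C(N)=O)[CH2:7]1`, how far along its path does the saddle point lie, and where does that stand among steps of its kind?

Tutor: Two bonds have to be made, C1-C4 and N3-C7, and the bonds that give up order are two double bonds: C1-N9 drops to a single bond and C4-C7 drops to a single bond. The step drawn here, read from left to right, is a 1,3-dipolar cycloaddition of an azomethine imine to an alkene.

Let us read the two molecules one at a time, starting with `COC(=O)[N-:3][N+:9](C)=[CH2:1]`. Its chain of three reacting atoms runs C1, N9, N3. C1 is a methylene end: it carries two hydrogens and is doubly bonded to N9. N9 carries the formal positive charge and a methyl group, and a single bond links it to N3. N3 carries the formal negative charge and a methoxycarbonyl group, whose carbonyl carbon is bonded directly to N3. So the two ends of this chain, C1 and N3, are the atoms that take up new bonds, and N9 in the middle takes up none.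

The other molecule, `NC(=O)[CH:4]=[CH2:7]`, is acrylamide. Its double bond runs between C4 and C7. C4 carries one hydrogen and the primary amide group, and C7 is a methylene end with two hydrogens.

Now pair the ends as drawn. C1, the methylene end of the first molecule, joins C4, the carbon that bears the amide group. N3, the nitrogen that bears the methoxycarbonyl group, joins C7, the methylene end of the second molecule.

The product, `COC(=O)[N:3]1[N:9](C)[CH2:1][C@@H:4](C(N)=O)[CH2:7]1`, contains a saturated five-membered ring. Walking round it from N3, one meets N9, C1, C4 and C7, and then arrives back at N3: two nitrogens side by side and three carbons. N3 keeps the methoxycarbonyl group and N9 keeps its methyl group. C4 keeps the amide group and its one hydrogen, stands in the ring between C1 and C7, and is now a stereocentre, drawn with one configuration. C1 and C7 are ring methylene groups. The formal charges on N3 and N9 are gone, and the product is neutral as drawn.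

The transition state of this step has the exo shape, with the amide carbonyl group s-trans to the reacting C4-C7 double bond.

Energies are electronic, at B3LYP-D3(BJ)/def2-SVP in the gas phase, counted from the complex of the two partners; how far a bond has come means the share made of its change in Wiberg bond order between the path's two ends. The step has a barrier of 5.9 kcal/mol and a reaction energy of -41.6 kcal/mol. The saddle point has C1-C4 at 2.37 Å (bond order 0.28) and N3-C7 at 2.19 Å (bond order 0.32). There the two forming bonds have come 29% of their way on the mean; in its class, 120 steps computed alike, the median is 31% and eight of ten lie between 27% and 34%: this step lies inside that span. Halved at the median of their reaction energies, -37.5 kcal/mol, these steps show a median of 31% at the saddle points of the more downhill half and of 32% in the other half: within a point of each other: in this class the two halves do not part; this step is of the more downhill half. Three classes, computed alike and ordered by their median reaction energies, each with that median and, behind it, the median of how far the bonds have come at its saddle points: this step's own class, 120 steps: -37.5 kcal/mol, 31%; 94 steps of the kind a six-electron ring closure of a dienylketene to a cyclohexa-2,4-dienone: -28.2 kcal/mol, 28%; 71 steps of the kind a 1,3-dipolar cycloaddition of nitrous oxide to an alkene: +0.9 kcal/mol, 42%. On a next step of this step's class allow for 4 points to either side of the class's median: eight of ten or more of its steps lie within that. At the more reliable ωB97M-V/def2-TZVP the median reaction energy for the 1,3-dipolar cycloaddition of nitrous oxide to an alkene would be about -5 kcal/mol in place of +0.9 kcal/mol, so over half of the steps counted for it are downhill, not uphill.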